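How far along its path does the saddle point of this step lie, and does this step go with the others of its class?

Let us begin at the reactant end of the path, before any bond has started to change. The step as drawn is `CO[C:8]1=[C:6](C(F)(F)F)[CH2:4][O:1][C:2](=O)[CH2:7]1>>CO[C:8]([C:6](C(F)(F)F)=[CH2:4])=[CH2:7].O=[C:2]=[O:1]`. As drawn, from left to right, this step is a retro-hetero-Diels-Alder loss of carbon dioxide from a 3,6-dihydro-2-pyranone to a diene.

Take the reactant on its own: `CO[C:8]1=[C:6](C(F)(F)F)[CH2:4][O:1][C:2](=O)[CH2:7]1`. It is one molecule with one six-membered ring, and you can walk round that ring atom by atom: C8, C6, C4, O1, C2, C7, and back to C8. Five of the ring atoms are carbon, and one, O1, is oxygen. C8 and C6 are joined by the ring's one carbon-carbon double bond. C8 carries a methoxy group and C6 carries a trifluoromethyl group, so both ends of that double bond bear a substituent. C4 is a methylene carbon, bonded to C6 and to the ring oxygen O1. C7 is a methylene carbon too, bonded to C8 and to C2. C2 is the carbonyl carbon: it has a double bond to an oxygen outside the ring and single bonds to O1 and C7.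

Now look at what has to happen for the products to appear. Two bonds break: C7-C2 and C4-O1. Cutting both opens the ring at two places and frees a unit made of C2, O1 and the carbonyl oxygen. That unit leaves as carbon dioxide, `O=[C:2]=[O:1]`. In it, O1-C2 rises to a double bond, so C2 ends up with two double bonds to oxygen.

The other four carbons, C7, C8, C6 and C4, stay joined as a chain and make up the diene `[CH2:7]=[C:8](OC)[C:6](=[CH2:4])C(F)(F)F`. C7-C8 rises to a double bond, C6-C4 rises to a double bond, and C8-C6 drops to a single bond. The methoxy group stays on C8 and the trifluoromethyl group stays on C6, so these groups stand on the two inner carbons of the chain. The two ends, C7 and C4, are methylene carbons: C7 is the neighbour of the methoxy-bearing C8, and C4 is the neighbour of the trifluoromethyl-bearing C6. Six bonds change in the same step.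

At B3LYP-D3(BJ)/def2-SVP in the gas phase: electronic energies, counted from the minimum at the reactant end of the path; a bond's progress is the share made of its change in Wiberg bond order between the path's two ends. This step's barrier is 30.4 kcal/mol and its reaction energy -4.0 kcal/mol. At the saddle point C7-C2 measures 1.71 Å (bond order 0.69) and C4-O1 measures 2.19 Å (bond order 0.27). On the mean the two breaking bonds have come 49% of their way at the saddle point; the 409 steps of its class computed alike show a median of 53%, eight of ten between 50% and 56%: this step lies at the lower edge of that span, within a point of its end. Of these steps the half with a reaction energy of -0.4 kcal/mol or under has its saddle points at a median of 53%, the other half at 54%: within a point of each other: in this class the two halves do not part; this step is of the half with the lower reaction energies. Its class beside two others computed alike, in the order of their median reaction energies; each gives that median and the median of how far the bonds have come at the saddle points: a 1,3-dipolar cycloaddition of an azomethine ylide to an alkyne, 123 steps: -67.2 kcal/mol, 21%; a 1,3-dipolar cycloaddition of a nitrone to an alkene, 415 steps: -20.9 kcal/mol, 39%; this step's class, 409 steps: -0.4 kcal/mol, 53%. Over the steps of this step's class the bond in C7-C2's place is the further along at the saddle point in 0 of every 100, the one in C4-O1's place in 100; in 0 the two are level or no call can be made; in this step C4-O1 is the further along. Eight of ten or more of the steps of this step's class keep within 3 points of its median; allow for as much on a next step of the class.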